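Start with what is drawn. The reactant `c1ccc(/[CH:1]=[CH:6]/[CH:7]=[CH:3]\[CH:2]=[CH2:8])nc1` is an open chain of six carbons carrying three double bonds, and it ends on one side at C1 and on the other at C8. C1 carries a pyridyl ring, attached at the ring carbon next to the nitrogen, and one hydrogen. C8 is a plain methylene end with nothing but hydrogens on it. The middle double bond, between C3 and C7, is drawn cis, and the one between C1 and C6 is drawn trans. The product `c1ccc([C@@H:1]2[CH2:8][CH:2]=[CH:3][CH:7]=[CH:6]2)nc1` is a six-membered carbocycle with two double bonds, and the pyridyl group now hangs on a saturated carbon.

Comparing the two drawings gives the bond changes. C8-C1 forms and closes the ring. C8-C2, C3-C7 and C6-C1 each drop to a single bond. C2-C3 and C7-C6 each rise to a double bond.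

A forecaster who saw only the structures reasoned that six electrons moving round a closed loop should make this a single smooth motion with no intermediate. It reasoned that the pyridyl group would steady the open chain somewhat, and that the group would also steady the closing carbon on the way up. The forecaster concluded that the two effects should roughly cancel, so that the barrier would lie close to that of the parent chain without substituents. The forecaster pictured the top of the climb at a separation of the two ends roughly midway between open and closed, with the double bonds about midway through their shift, so it expected a central transition state.

Now the walk along the path, with two conventions up front: energies are given in electronic energy at B3LYP-D3(BJ)/def2-SVP in the gas phase, unless something else is named, and a barrier is counted from the minimum at the reactant end of the path. Also, bond orders are Wiberg bond orders in the IAO basis.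

The thing to watch is the gap between the two chain ends. Near the start, 4% into the stretch of the path in which the bonds change, the electronic energy at B3LYP-D3(BJ)/def2-SVP in the gas phase stands at 11.1 kcal/mol above the minimum at the reactant end of the path; C8-C1 is 2.71 Å long (bond order 0.07). Where does the top lie? In the calculation, the transition state lies at 46% of the stretch of the path in which the bonds change. At that top the climb comes out as a 20.1 kcal/mol barrier in electronic energy above the minimum at the reactant end of the path at B3LYP-D3(BJ)/def2-SVP in the gas phase. A single-point check on the same geometry gives a 22.4 kcal/mol barrier in electronic energy above the minimum at the reactant end of the path at ωB97M-V/def2-TZVP//B3LYP-D3(BJ)/def2-SVP in the gas phase. On the height of the climb, the blind forecast of 28.0 kcal/mol for the barrier in electronic energy above the minimum at the reactant end of the path at B3LYP-D3(BJ)/def2-SVP in the gas phase came out 7.9 kcal/mol too high.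

Past the top, the same gap is again what to look at, now as a ring bond. At the far end, 100% into the stretch of the path in which the bonds change, the electronic energy at B3LYP-D3(BJ)/def2-SVP in the gas phase stands at 4.4 kcal/mol below the minimum at the reactant end of the path; C8-C1 is 1.68 Å long (bond order 0.94).

As for where the top sits among the bond changes, the blind forecast that the transition state would be central holds: judged by how far the bond changes have come, the transition state is central. The forecast that the path would run in one stage holds: the path has a single stage.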